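Start with the diene as drawn, `C[C:8](=[CH2:9])/[CH:2]=[CH:1]/C`. The reacting atoms are C9, C8, C2 and C1. C9 is a plain methylene end. C8 carries a methyl group. C2 has only a hydrogen, and C1 carries the other methyl group. To make the cyclobutene, C1-C9 forms and a ring of four carbons is closed. C8-C9 drops to a single bond, C2-C1 drops to a single bond, and C8-C2 rises to a double bond. In the product the methyl group on C8 stands on the ring alkene, and C1 is now a saturated carbon with four different neighbours.

The two paths computed are one and the same reaction, with the product written in two ways. Path 2 goes to `C[C:8]1=[CH:2][C@@H:1](C)[CH2:9]1`, with the configuration at C1 spelled out. Path 1 goes to `CC1=CC(C)C1`, where that centre is left open. The bonds that change are the same in both, and the reacting atoms form a ring of four atoms at each transition state. The reaction gives both enantiomers, and any gap between the two paths' numbers comes only from the shapes of the structures computed, not from the hand or stereo mark drawn.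

The forecaster reasoned that the product has a single stereocentre, so that the two configurations at C1 would be mirror images of one another. It reasoned that the two transition states should then be mirror images as well. The forecaster argued that the two ends of the diene would turn in the same sense during closure, and that the two senses of turning should each lead to one mirror image. A gas-phase energy would not be expected to tell such a pair apart. Any leftover difference, the forecaster thought, could come only from numerical noise or from the way a methyl group is turned.

For the energies, the level is ωB97M-V/def2-TZVP//B3LYP-D3(BJ)/def2-SVP in the gas phase and the energies are given in electronic energy, unless something else is named; a barrier is counted from the minimum at the reactant end of the path. On the two barriers: the blind forecast that the two barriers would come out about the same holds: the barrier in electronic energy above the minimum at the reactant end of the path at ωB97M-V/def2-TZVP//B3LYP-D3(BJ)/def2-SVP in the gas phase on path 1, 42.8 kcal/mol, and that on path 2, 42.8 kcal/mol, are about the same. Put side by side, the barrier in electronic energy above the minimum at the reactant end of the path at ωB97M-V/def2-TZVP//B3LYP-D3(BJ)/def2-SVP in the gas phase of path 2 and that of path 1 lie 0.0 kcal/mol apart, which counts as about the same.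

The geometry's own level can be asked the same question. Path 2 has a 42.5 kcal/mol barrier in electronic energy above the minimum at the reactant end of the path at B3LYP-D3(BJ)/def2-SVP in the gas phase on path 2. Path 1 has a 42.5 kcal/mol barrier in electronic energy above the minimum at the reactant end of the path at B3LYP-D3(BJ)/def2-SVP in the gas phase on path 1.

What does ring closure give back at the product end? In the calculation, the reaction energy in electronic energy between the minima at the two ends of the path at ωB97M-V/def2-TZVP//B3LYP-D3(BJ)/def2-SVP in the gas phase on path 1, 5.9 kcal/mol, and that on path 2, 5.9 kcal/mol, are about the same.

Next comes the new bond at the saddle point, where by bond order is meant the Wiberg bond order in the IAO basis, at B3LYP-D3(BJ)/def2-SVP. For C1-C9, the share of its change in bond order that C1-C9 has made at the transition state of path 1, 57%, and that at the transition state of path 2, 57%, are about the same. As for where the saddle point lies along the way, the transition state is central in both paths.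

That leaves no choice to make between the two ways of writing the product: path 1 and path 2 are the same reaction, so there is no winner to name.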